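How does this bicyclic compound give off carbon dioxide, and what happens to its bonds along the way?

Let us take it slowly, and start at the reactant end of the path, with the labelled structure `COC(=O)[C@:6]12[C@@H](C)[C@H](C=O)[C@H:9]([CH:8]=[CH:3]1)[O:4][C:1]2=O`. C6 carries the ester group, the ring carbon with the methyl group, the alkene carbon C3 and the carbonyl carbon C1. C9 carries O4, the alkene carbon C8 and the ring carbon with the formyl group. C1 and O4 are bonded to each other, so they form a two-atom bridge between C6 and C9. C3 and C8, joined by a double bond, form a second bridge between the same two carbons. The third bridge is the pair of ring carbons with the methyl and formyl groups.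

The reaction as drawn is `COC(=O)[C@:6]12[C@@H](C)[C@H](C=O)[C@H:9]([CH:8]=[CH:3]1)[O:4][C:1]2=O>>COC(=O)[C:6]1=[CH:3][CH:8]=[CH:9][C@@H](C=O)[C@@H]1C.O=[C:1]=[O:4]`. The step drawn here, read from left to right, is a retro-Diels-Alder loss of carbon dioxide from the bicyclic adduct of a 2-pyrone and an alkene.

Compare the two sides atom by atom. Two bonds break, C6-C1 and C9-O4. C1 leaves with O4 and its carbonyl oxygen as carbon dioxide, and O4-C1 rises to a double bond. In the remaining ring C3-C8 drops to a single bond, while C6-C3 and C8-C9 each rise to a double bond. The ester, methyl and formyl groups stay on their carbons.

Two conventions now, for the numbers that come. Here, by bond order is meant the Wiberg bond order in the IAO basis. For the energies, barriers are counted from the minimum at the reactant end of the path; unless something else is named they are given in electronic energy, in the gas phase, at B3LYP-D3(BJ)/def2-SVP.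

With those in hand, where does the transition state lie? The transition state comes at 50% of the stretch of the path in which the bonds change. There is a second way to place it. The two breaking bonds have made 53% of their change in bond order at the transition state, on average: by that measure (under 40% early, over 60% late) it is central; where it lies on the way, in per cent of the stretch, is another measure.

Now look at C6-C1 and C9-O4 at that saddle point. At 50% of the stretch of the path in which the bonds change the electronic energy at B3LYP-D3(BJ)/def2-SVP in the gas phase is 29.4 kcal/mol above the minimum at the reactant end of the path, with C6-C1 at 1.82 Å (bond order 0.56), C9-O4 at 2.12 Å (0.30). The calculation gives the step a 29.4 kcal/mol barrier in electronic energy above the minimum at the reactant end of the path at B3LYP-D3(BJ)/def2-SVP in the gas phase. Beside it stands a 36.6 kcal/mol barrier in electronic energy above the minimum at the reactant end of the path at ωB97M-V/def2-TZVP//B3LYP-D3(BJ)/def2-SVP in the gas phase. In its shape the transition state is s-trans: the carbonyl group on C6 has its oxygen on the side of its bond to C6 away from the forming double bond C6-C3.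

Do C6-C1 and C9-O4 change together, or one after the other? Along the path C9-O4 changes before C6-C1. In numbers, C9-O4 is half changed at 39% of the stretch of the path in which the bonds change, and C6-C1 is half changed at 57% of that stretch. The path runs in one stage.

Past the transition state, look again at C9-O4 and C6-C1. At 97% of the stretch of the path in which the bonds change the electronic energy at B3LYP-D3(BJ)/def2-SVP in the gas phase is 8.2 kcal/mol above the minimum at the reactant end of the path, with C6-C1 at 2.36 Å (bond order 0.08), C9-O4 at 2.42 Å (0.03). At 97% of that stretch the path is not yet at its end: the energy there lies 21.4 kcal/mol above the minimum at the product end of the path. The step comes out with a -13.2 kcal/mol reaction energy in electronic energy between the minima at the two ends of the path at B3LYP-D3(BJ)/def2-SVP in the gas phase.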